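The groups at the reacting atoms can be read directly from the reaction as drawn, `C/[N+:1]([CH2-:2])=[CH:5]/C#N.C[C:6]#[C:9]C(F)(F)F>>C[N:1]1[CH2:2][C:9](C(F)(F)F)=[C:6](C)[C@H:5]1C#N`. As drawn, from left to right, this step is a 1,3-dipolar cycloaddition of an azomethine ylide to an alkyne.

Consider the ylide partner, `C/[N+:1]([CH2-:2])=[CH:5]/C#N`, atom by atom. Its three reacting atoms run C2, N1, C5. N1 stands in the middle, bears a methyl group and carries the formal positive charge. C2 is a methylene end with two hydrogens and carries the formal negative charge. C5 is joined to N1 by a double bond as drawn, and it bears one hydrogen and a cyano group. The two ends of this partner therefore differ: one is unsubstituted apart from its hydrogens, and the other holds the nitrile carbon as a direct neighbour.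

The alkyne, `C[C:6]#[C:9]C(F)(F)F`, is likewise unsymmetrical. C6 and C9 are joined by the triple bond. C6 bears a methyl group, and C9 bears a trifluoromethyl group. Neither alkyne carbon carries a hydrogen.

The labels in the product, `C[N:1]1[CH2:2][C:9](C(F)(F)F)=[C:6](C)[C@H:5]1C#N`, show how the two partners are joined. C5-C6 forms, linking the cyano-bearing carbon to the methyl-bearing alkyne carbon. C2-C9 forms, linking the methylene end to the carbon with the trifluoromethyl group. No bond is drawn as breaking in this step. C6-C9, a triple bond in the alkyne, stands as a double bond in the product. The carbon-nitrogen double bond of the ylide partner stands as a single bond there.

The product holds a five-membered ring. Its members, in order, are N1, C2, C9, C6 and C5. Each substituent stays on its original atom: the methyl group on N1, the trifluoromethyl group on C9, the methyl group on C6 and the cyano group on C5. C2 keeps its two hydrogens, and C5 keeps its one. C5 now has four different neighbours, and the product is drawn with one configuration at that centre. The formal charges of the ylide partner are absent from the product as drawn.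

A bond's progress is the share made of its change in Wiberg bond order from end to end of the path; the energies, electronic, in the gas phase, at B3LYP-D3(BJ)/def2-SVP, count from the complex of the two partners. The step has a barrier of 7.2 kcal/mol and a reaction energy of -64.6 kcal/mol. At the saddle point C5-C6 measures 2.60 Å (bond order 0.18) and C2-C9 measures 2.32 Å (bond order 0.24). On the mean the two forming bonds have come 21% of their way at the saddle point; the 123 steps of its class computed alike show a median of 21%, eight of ten between 15% and 23%: this step lies inside that span. Of these steps the half with a reaction energy of -67.2 kcal/mol or under has its saddle points at a median of 19%, the other half at 22%: in this class the bonds have come less far at the saddle points of the more downhill steps; this step is of the less downhill half. The 87 classes computed alike, cut in three by their median reaction energies: in the most downhill third (-107.9 kcal/mol to -31.5 kcal/mol) the classes' saddle points lie at a median of 27%, in the middle third at 39%, in the third at the uphill end (-9.5 kcal/mol to +39.7 kcal/mol) at 51%; this step's class, at -67.2 kcal/mol, is of the first third; for related steps textbooks know this direction, the more downhill the earlier the saddle point, as the Hammond postulate.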